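In the reaction `N#C[C:3]#[N+:2][CH-:8][C:5](C(F)(F)F)=[CH2:9]>>N#C[C:3]1=[N:2][CH:8]=[C:5](C(F)(F)F)[CH2:9]1`, a cyano group sits on C3 and a trifluoromethyl group on C5, the carbon joined to the methylene end C9 by a double bond. C8, between N2 and C5, carries one hydrogen and the formal negative charge, and N2 carries the formal positive charge. The step drawn here, read from left to right, is a 1,5-electrocyclisation of a C-vinyl nitrile ylide. The chain runs from C3 through N2, C8 and C5 to C9, so a bond between its two ends closes a ring. The product holds a five-membered ring with one nitrogen in it. C3-C9 is the bond that forms, and the drawing shows no bond that breaks. C8-C5 rises to a double bond, C5-C9 drops to a single bond and C3-N2 drops from a triple to a double bond in the same step. C8-N2 is drawn single on both sides. The open questions follow from this drawing. How long is the new bond at the saddle point, and how far has it come? Where do the bonds of the chain stand at that point? Does either end of the new bond take up charge? How high is the barrier, and where does the step end?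

Bond orders are Wiberg bond orders in the IAO basis and charges are IAO charges, at B3LYP-D3(BJ)/def2-SVP. The optimised saddle point has C3-C9 measuring 2.43 Å at the transition state, and the finished ring has C3-C9 measuring 1.51 Å at the product end of the path. How far has this bond come? The calculation finds C3-C9 with a bond order of 0.30 at the transition state, and C3-C9 has made 24% of its change in bond order. This is an early transition state. And the bonds along the chain? The transition state has C8-C5 with a bond order of 1.30 at the transition state, C5-C9 with a bond order of 1.55 and C8-N2 with a bond order of 1.43. Along the path the bonds change in one stage. What happens to the charge at the two ends of the forming bond? One end shows C3 with a charge of -0.02 e at the reactant end of the path and C3 with a charge of 0.03 e at the transition state. The other end shows C9 with a charge of -0.26 e at the reactant end of the path and C9 with a charge of -0.28 e at the transition state.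

Now the climb to this saddle point. Unless the sentence names something else, read every energy as electronic energy with zero-point energy at ωB97M-V/def2-TZVP on geometries from B3LYP-D3(BJ)/def2-SVP in the gas phase and every barrier as measured from the minimum at the reactant end of the path. Keeping the structures of the saddle point and of the minima on both sides as B3LYP-D3(BJ)/def2-SVP gave them, the barrier in electronic energy with zero-point energy above the minimum at the reactant end of the path in the gas phase is 13.3 kcal/mol at B3LYP-D3(BJ)/def2-SVP, 13.6 kcal/mol at M06-2X/6-311+G(d,p), 13.4 kcal/mol at M06-2X/6-31G(d), 14.2 kcal/mol at M06-2X/def2-TZVP and 11.2 kcal/mol at ωB97M-V/def2-TZVP. What does a surrounding continuum change? At B3LYP-D3(BJ)/def2-SVP, in electronic energy, the SMD (solvation model based on density) continuum model of acetonitrile in place of the gas phase moves the barrier, counted from the reactant at its lowest located minimum, by 0.5 kcal/mol: the two values count as about the same. Beyond the saddle point, the path ends with a reaction energy of -48.6 kcal/mol at ωB97M-V/def2-TZVP//B3LYP-D3(BJ)/def2-SVP in the gas phase, in electronic energy with zero-point energy, between the minima at the two ends of the path.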